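`C[C@@H:2](C1CC1)[CH2:8][O:5][CH:7]=[O:1]`

One bond to make and two to break: H2-O1 forms, H2-C2 breaks and C8-O5 breaks, and you read them off `C[C@@H:2](C1CC1)[CH2:8][O:5][CH:7]=[O:1]>>C[C:2](C1CC1)=[CH2:8].[O:5]=[CH:7][OH:1]`. The step drawn here, read from left to right, is an ester pyrolysis (syn elimination of an acid from a carboxylic or carbonic ester). What do you start from? The reactant `C[C@H:2]([CH2:8][O:5][CH:7]=[O:1])C1CC1` is a formate ester: O5 is the alkoxy oxygen, tied to C8 and to C7, and O1 is the carbonyl oxygen on C7. C8 is a methylene carbon, and C2 next to it is a stereocentre that bears H2, a methyl group and a cyclopropyl ring. What do you end with? Two molecules: the alkene `[CH2:8]=[C:2](C)C1CC1` and formic acid `[O:5]=[CH:7][OH:1]`. The hydroxyl of the acid carries the former H2 on O1. C2-C8 rises to a double bond, and C2 is no longer a stereocentre. At C7, C7-O1 drops to a single bond, and O5-C7 rises to a double bond. H2, C2, C8, O5, C7 and O1 make up a ring of six atoms at the transition state.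

Geometries, harmonic frequencies and energies are all computed at B3LYP-D3(BJ)/def2-SVP in the gas phase; the class is one in which one molecule becomes two; both reaction energies are differences between the separate, relaxed molecules of the two sides, product side less reactant side; each species counts as an ideal gas at 1 atm, 298.15 K. In electronic energy the reaction energy is 18.7 kcal/mol, in free energy 3.5 kcal/mol: this step's correction comes to -15.2 kcal/mol. One molecule ends as two, so vibration has turned into free motion: the entropy term alone comes to -12.4 kcal/mol; the remaining -2.8 kcal/mol of the correction comes from zero-point energy and thermal enthalpy. Whatever the class, over 8,144 computed steps in which one molecule becomes two, the largest with 24 non-hydrogen atoms, the corrections have their median at -15.1 kcal/mol; -17.1 kcal/mol to -13.3 kcal/mol holds four in five; where no class is known, take 15.1 kcal/mol off the electronic reaction energy and keep a margin of 2.0 kcal/mol. That margin comes from the steps counted, most of which lose a small molecule, and does not hold for every class: many steps that split a molecule take off about 18 kcal/mol. The 226 steps counted for this class have their median correction at -14.9 kcal/mol, and four in five of the corrections lie between -15.9 kcal/mol and -14.0 kcal/mol; the step told here stands inside that range. The finer rule puts the reaction energy in free energy of a further step of the class at its electronic reaction energy less 14.9 kcal/mol, margin 1.0 kcal/mol, as far as that range reaches from the median; the two margins come from how far the corrections scatter; the error of the level itself is in neither. On this step, by the count of molecules alone, 18.7 kcal/mol less 15.1 kcal/mol gives 3.6 kcal/mol, 0.1 kcal/mol from the computed 3.5 kcal/mol: inside the count's margin of 2.0 kcal/mol. By the class's rule the estimate is 18.7 kcal/mol less 14.9 kcal/mol, or 3.8 kcal/mol: a gap of 0.3 kcal/mol to the computed 3.5 kcal/mol, inside that rule's margin of 1.0 kcal/mol; of the two the rule by the count of molecules lands nearer.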